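We put the reaction on the board as drawn: `C[C-:6]1[N+:9](=[CH2:7])[CH2:2][C@H:5](N)[CH2:8]1>>C[C:6]([N:9]=[CH2:7])=[CH2:8].N[CH:5]=[CH2:2]`. Of the ring nitrogen, the exocyclic methylene carbon on it and the ring methylene carbon next to it, whose charge changes most toward negative on the way to the transition state?

The reactant `C[C-:6]1[N+:9](=[CH2:7])[CH2:2][C@H:5](N)[CH2:8]1` is a five-membered ring with a formally positive nitrogen, doubly bonded to an exocyclic methylene group, beside a formally negative carbon that bears a methyl group; an amino group sits across the ring. The bonds C8-C5 and N9-C2 break, and the ring comes apart into `C[C:6]([N:9]=[CH2:7])=[CH2:8]` and `N[CH:5]=[CH2:2]`. We keep in mind that at the product end of the path the product molecules lie side by side in one complex.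

The IAO charges on the labelled atoms, at B3LYP-D3(BJ)/def2-SVP, in e, each at the reactant end of the path, at the transition state and at the product end: C6 -0.04, 0.04, 0.12; C8 -0.26, -0.30, -0.34; C5 0.01, 0.00, -0.01; C2 -0.14, -0.30, -0.42; N9 0.04, -0.10, -0.24; C7 -0.42, -0.22, -0.09.

C2 is the ring methylene carbon bonded to the nitrogen N9, and in the calculation on the way to the transition state C2 and N9 have become more negative by 0.16 e and 0.14 e: the two largest such shifts among the labelled atoms. C7 is the exocyclic methylene carbon on that same nitrogen, and the largest shift toward positive charge among the labelled atoms on the way to the transition state is C7's: 0.20 e.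

Once more in the order reactant end of the path, transition state, product end, the bonds that change have these Wiberg orders (IAO basis, at B3LYP-D3(BJ)/def2-SVP): C8-C5 0.97, 0.49, 0.00; N9-C2 0.95, 0.32, 0.00; C6-C8 1.03, 1.32, 1.84; C5-C2 0.99, 1.36, 1.81; C7-N9 1.36, 1.71, 1.94.

N9-C2 joins the nitrogen to its ring methylene carbon, and C8-C5 joins the other ring methylene carbon to the carbon that bears the amino group; at the transition state N9-C2, which breaks, has gone through 66% of its change in bond order, the most among the bonds that form or break, and C8-C5, which breaks, through 49%, the least. The synchronicity at the transition state is 0.85: it is counted only over the bonds that form or break (C8-C5 and N9-C2), not over those that only change their order, and 1 would mean that all of them have gone through the same share of their change in bond order. The Wiberg orders of an atom's own changing bonds, summed at the reactant end of the path, then at the transition state, then at the product end: C2 (N9-C2 and C5-C2): 1.94, 1.68, 1.81, with its lowest value at the transition state; N9 (N9-C2 and C7-N9): 2.31, 2.03, 1.94, with a value at the transition state that is neither its lowest nor its highest by as much as 0.10.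

For the opening of this ring into the two fragments we arrive at a 50.3 kcal/mol barrier in electronic energy above the minimum at the reactant end of the path at ωB97M-V/def2-TZVP//B3LYP-D3(BJ)/def2-SVP in the gas phase.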